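On seeing the two structures, the forecaster thought of a cycloaddition between a four-carbon diene and an alkene, closing a cyclohexene ring in a single event. The reaction as drawn is `FC(F)(F)/[CH:1]=[CH:3]/[CH:8]=[CH2:5].CNC(=O)[CH:4]=[CH2:2]>>CNC(=O)[C@@H:4]1[C@@H:1](C(F)(F)F)[CH:3]=[CH:8][CH2:5][CH2:2]1`. For the naming of the molecules, partner A is `[CH2:5]=[CH:8]/[CH:3]=[CH:1]/C(F)(F)F`, which bears C1, C3, C5 and C8, and partner B is `[CH2:2]=[CH:4]C(=O)NC`, which bears C2 and C4. In the drawn structures C1 carries the trifluoromethyl group and C5 is the free methylene end of the same chain. C4 carries the N-methyl amide group and C2 is the methylene end of that alkene. Two new bonds are required: C5-C2 forms and C1-C4 forms. In the product the double bond lies between C8 and C3.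

The forecaster reasoned that the amide carbonyl would make the alkene electron-poor. It reasoned that the trifluoromethyl group would pull electron density out of the diene as well. With both molecules depleted in this way, the forecaster expected a weakened polarity match, and it expected a barrier above that of a simple diene with the same kind of alkene.

On the geometry of the saddle point, the forecaster argued that the bond joining the two unsubstituted methylene ends should be the shorter one. The bond joining the two substituted carbons was expected to be hampered by its substituents and to be electronically mismatched, so it should be the longer one. On the position of the saddle point, the forecaster judged that it should lie about midway along the reaction coordinate, since the reaction was expected to release energy but should not be strongly polarised.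

The optimised saddle point is the exo structure in which the amide carbonyl is s-cis to the reacting double bond beside it and the reacting atoms form a ring of six atoms, and it carries a single imaginary frequency of 460i cm-1. Concerning the course of the path, along the path the bonds change in one stage. The bond between the two methylene ends comes out as C5-C2 measuring 2.08 Å at the transition state. For this distance, the forecast of 2.14 Å for C5-C2 is 0.06 Å longer than the calculated value and counts as a hit. The bond between the two substituted carbons appears as C1-C4 measuring 2.44 Å. The forecast of 2.36 Å for C1-C4 is 0.08 Å shorter than the calculated value and counts as a hit. At the far end the calculation has C5-C2 measuring 1.53 Å at the product end of the path and C1-C4 measuring 1.54 Å.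

Energies need a convention before any is quoted: the level is ωB97M-V/def2-TZVP//B3LYP-D3(BJ)/def2-SVP in the gas phase and the energies are given in electronic energy with zero-point energy, unless something else is named; a barrier is counted from the separated molecules. A decomposition is available for the geometry level alone, where the 20.3 kcal/mol of electronic energy to distort partner A, the 9.6 kcal/mol of electronic energy to distort partner B and the electronic interaction energy of -22.2 kcal/mol between them add up to the barrier of 7.7 kcal/mol in electronic energy above the separated molecules at B3LYP-D3(BJ)/def2-SVP in the gas phase. Within that decomposition, the electronic distortion energy of partner B at B3LYP-D3(BJ)/def2-SVP in the gas phase, 9.6 kcal/mol, is smaller than that of partner A, 20.3 kcal/mol. The frontier orbitals of the separate molecules were also evaluated, and the gap from the HOMO of partner B to the LUMO of partner A at B3LYP-D3(BJ)/def2-SVP, 5.1 eV, is smaller than the gap from the HOMO of partner A to the LUMO of partner B at B3LYP-D3(BJ)/def2-SVP, 6.2 eV. The product side of the reaction is characterised by a reaction energy in electronic energy with zero-point energy between the separate, relaxed molecules of the two sides at ωB97M-V/def2-TZVP//B3LYP-D3(BJ)/def2-SVP in the gas phase that comes to -43.8 kcal/mol. The climb to the saddle point is an 18.4 kcal/mol barrier in electronic energy with zero-point energy above the separated molecules at ωB97M-V/def2-TZVP//B3LYP-D3(BJ)/def2-SVP in the gas phase. Set against this figure, the blind forecast of 27.5 kcal/mol for the barrier in electronic energy with zero-point energy above the separated molecules at ωB97M-V/def2-TZVP//B3LYP-D3(BJ)/def2-SVP in the gas phase lies 9.1 kcal/mol over the calculated value.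

What remains is the place of the saddle point between the two ends of the path, and this is read from bond orders. A definition comes beforehand: by bond order is meant the Wiberg bond order in the IAO basis, by charge the IAO charge, at B3LYP-D3(BJ)/def2-SVP. For the bond between the methylene ends, C5-C2 has covered 44% of the way to its product bond order at the transition state. For the bond between the substituted carbons, C1-C4 has covered 28% of the way to its product bond order. The two values are combined in a single measure: on average the two forming bonds stand at 36% of their change in bond order. The calculation also assigns a synchronicity of 0.78 at the transition state. The transfer of charge between the two molecules is described by a net charge of 0.01 e on partner A at the transition state and a net charge of -0.01 e on partner B at the transition state. As to where the saddle point lies, the blind forecast that the transition state would be central does not hold: the transition state is early.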